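Which groups sit on the reacting atoms of `Fc1cccc([C:4]#[CH:1])c1.C[S:6][OH:5]>>C[S@:6]([C:4](c1cccc(F)c1)=[CH2:1])=[O:5]`? On the left, the alkyne end C1 bears one hydrogen, and C4 bears a benzene ring with a fluorine meta to that link. In the other molecule, S6 bears a methyl group and O5 bears H5.

As drawn, from left to right, this step is a syn addition of a sulfenic acid to an alkyne over five centres, giving the vinyl sulfoxide.

What stands on each side? The left side holds two molecules, a terminal alkyne with its fluorinated ring and the sulfenic acid. The right side holds one molecule, the vinyl sulfoxide.

Which bonds are new on the product side? C1-H5 forms at the alkyne end, and C4-S6 forms at the carbon that bears the ring. The two new bonds thus go to different carbons of the alkyne.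

Which bond is gone? O5-H5 breaks, and the oxygen of the product carries no hydrogen.

What do the reacting carbons look like on the right? C1-C4 is drawn triple on the left and double on the right. C1 is now a methylene end with two hydrogens, and C4 carries the ring and the sulfur on one carbon.

What is drawn at sulfur? The sulfur-oxygen bond is drawn single on the left and double on the right, and S6 is drawn with one definite configuration.

Both reaction energies are differences between the separate, relaxed molecules of the two sides, product side less reactant side; in this class two molecules become one; the geometries, the harmonic frequencies and the energies all come from one level, B3LYP-D3(BJ)/def2-SVP in the gas phase; free energies are for ideal gases at 298.15 K, each species at 1 atm. A correction of +15.3 kcal/mol leads from this step's reaction energy of -27.0 kcal/mol in electronic energy to -11.7 kcal/mol in free energy. The entropy term alone comes to +13.3 kcal/mol: the product is one molecule where two moved and turned freely, and that motion is now vibration; beside the entropy term stands +2.0 kcal/mol of zero-point energy and thermal enthalpy.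

Across all classes, over 22,021 computed steps in which two molecules become one (none larger than 28 non-hydrogen atoms), +18.1 kcal/mol is the median correction, and from +16.1 kcal/mol to +19.7 kcal/mol lie four in five; for a step whose class is not counted, that gives: electronic reaction energy plus 18.1 kcal/mol, margin 2.0 kcal/mol. That margin comes from the classes counted, most of them cycloadditions, and does not hold for every class: many steps that join two molecules add only about 15 kcal/mol. Within the class, over 289 counted steps, the correction has its median at +15.2 kcal/mol; +14.0 kcal/mol to +16.5 kcal/mol holds four of five; the step told here stands inside that range. With the class known, add 15.2 kcal/mol to a further step's electronic reaction energy to get the one in free energy, with a margin of 1.3 kcal/mol (how far that range reaches from its median); what the margin covers is the correction's spread, not the error of a reaction energy.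

Here the rule by the count of molecules yields -8.9 kcal/mol and the calculation -11.7 kcal/mol: a gap of 2.8 kcal/mol, outside that rule's margin of 2.0 kcal/mol. With the class's median instead, -27.0 kcal/mol plus 15.2 kcal/mol makes -11.8 kcal/mol, 0.1 kcal/mol away from the computed -11.7 kcal/mol, inside the class's margin of 1.3 kcal/mol; here the class's rule comes nearer.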